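I read the drawing first: `C/C(CO)=[N:8]/[OH:2]>>C[C+](CO)[NH:8][O-:2]`. N8 is double-bonded to a carbon that carries a methyl group and a hydroxymethyl group. N8 is also single-bonded to O2, and O2 carries H2. In the product drawing the former H2 sits on N8, O2 has a formal negative charge, and the carbon has a formal positive charge.

I list the changes. O2-H2 breaks. N8-H2 forms. N8 and O2 are bonded to each other, so the reacting atoms make a ring of three atoms at the transition state.

What would one say from the structures alone? The forecaster reasoned that a hydrogen bridging two directly bonded atoms is forced into a very acute angle. It reasoned that the bond to oxygen should be largely severed before nitrogen could engage the hydrogen. The forecaster thought that the methyl and hydroxymethyl groups would help the growing positive charge only weakly, and that the side-chain hydroxyl would be too remote to assist. The barrier was therefore expected to be high. The forecaster judged that the hydrogen would lie somewhat closer to nitrogen, with the bond to oxygen expected to be clearly stretched. By change in bond order, it expected O2-H2 to be further along than N8-H2.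

The energies at ωB97X-D3/def2-TZVP are electronic energies in the gas phase, each side as the set optimised it: the energies and the saddle point come from the data set of Grambow, Pattanaik and Green, which checked that the motion of the imaginary mode fits the bonds that change and reports no path followed down from the saddle point. Ours, at B3LYP-D3(BJ)/def2-SVP on the set's geometries, are the bond orders (Wiberg, IAO basis), the IAO charges and any energy named at that level.

Where is H2 at the saddle point? The calculation gives lengths of 1.13 Å for N8-H2 and 1.28 Å for O2-H2 at the transition state. For reference I put O2-H2 at 0.96 Å in the reactant beside N8-H2 at 1.02 Å in the product. On the nitrogen side: the blind forecast of 1.25 Å for N8-H2 at the transition state came out 0.12 Å too long, which counts as a hit. On the oxygen side: the forecast of 1.30 Å for O2-H2 came out 0.02 Å too long, which counts as a hit.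

How far has each bond come? On the shares: N8-H2 stands at 63% of its change in bond order, and O2-H2 stands at 71% of its change in bond order. On the two changing bonds: the blind forecast that O2-H2 would be further along than N8-H2 at the transition state has the numbers leaning its way: the shares put O2-H2 ahead, though the lead is not wide enough on every measure for a firm call. On the position of the picture as a whole: the saddle point is late.

What is the vibration that is imaginary? The calculation gives a single imaginary frequency of 1961i cm-1.

Now the height. The calculation gives a 54.2 kcal/mol barrier above the reactant. On that height: the blind forecast of 52.0 kcal/mol for the barrier came out 2.2 kcal/mol too low. Comparing the two sides, the calculation gives a reaction energy of 7.4 kcal/mol. For the way back the calculation gives a reverse barrier above the product that comes to 46.8 kcal/mol.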